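`COC(=O)O[C:8]1=[CH:5][CH2:3][CH:4]=[C:6](C)[CH2:10]1>>COC(=O)O[c:8]1[cH:5][cH:3][cH:4][c:6](C)[cH:10]1.[H][H]`

`CC[C:8]1=[CH:5][CH2:3][CH:4]=[C:6](C)[CH2:10]1>>CC[c:8]1[cH:5][cH:3][cH:4][c:6](C)[cH:10]1.[H][H]`

Read from left to right, both reactions drawn here are of one class: each is a loss of dihydrogen from a cyclohexa-1,4-diene to an arene.

The two structures differ at one position: C8 carries a methoxycarbonyloxy group, bound through its oxygen, in the methoxycarbonyloxy member and an ethyl group, bound through carbon, in the ethyl member. The rest of the reactant is common to both. Its ring runs from C8 through C5, C3, C4, C6 and C10 back to C8, with double bonds C5-C8 and C6-C4 and a methyl group on C6. The saturated carbons C3 and C10 stand opposite each other across the ring; C3 bears H3 and a further hydrogen, and C10 bears H10 and a further hydrogen. In both members the bonds H3-C3 and C10-H10 break, and the bond H3-H10 forms. C3-C5, C3-C4, C8-C10 and C10-C6 gain double-bond character, and C5-C8 and C6-C4 become ring bonds of the arene. The changed group sits next to a reacting atom: C8 is bonded directly to C10, and C3 lies two bonds from C8 through C5. The products are dihydrogen and an arene, a benzene ring with the methyl group on C6 and the varied group on C8, and with C10 between them.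

The barriers are given in electronic energy, all of them at B3LYP-D3(BJ)/def2-SVP; one set of geometries, from the gas phase, serves both media; the zero of both barriers is the reactant at its lowest located minimum; gaps of 1.0 kcal/mol or less are left uncalled.

The methoxycarbonyloxy member comes to a barrier of 49.2 kcal/mol in the gas phase, the ethyl member to one of 46.8 kcal/mol; the gap is 2.4 kcal/mol, and the lower barrier is the ethyl member's.

The barriers in a conductor-like polarizable continuum model of toluene are 49.5 kcal/mol for the methoxycarbonyloxy member and 46.6 kcal/mol for the ethyl member; the gap is 2.9 kcal/mol, and the lower barrier is the ethyl member's.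

The change from the gas phase to the conductor-like model of toluene moves the methoxycarbonyloxy member's barrier by +0.3 kcal/mol and the ethyl member's by -0.2 kcal/mol; with its sign, as the ethyl member's barrier less the methoxycarbonyloxy member's, the gap reads -2.4 kcal/mol and then -2.9 kcal/mol: a move of 0.5 kcal/mol.

With 107 pairs of 71 reactions of this class counted, the sizes of the moves have these medians: 0.2 kcal/mol for a barrier, 0.1 kcal/mol for a gap; for eight of ten gaps the move is 0.1 kcal/mol or less; the order that is called in the gas phase, in 45 pairs, stands in the conductor-like model of toluene in 44, is turned round in none and is too close to call in 1; this pair is among those counted.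

Should a further pair of this class come up, carry the gap over from the gas phase to the conductor-like model of toluene unchanged and allow 0.1 kcal/mol, which covers eight cases of ten; against a gap's 0.1 kcal/mol, a barrier's own median move is 0.2 kcal/mol: twice as much or more; these numbers are on the change of medium alone, not on how true the continuum model is.

With 0.5 kcal/mol, the move of this pair's gap lies beyond the allowance of 0.1 kcal/mol; and the order stands: the lower barrier is the ethyl member's in the gas phase and in the conductor-like model of toluene.

How often such an estimate holds was counted on some computed cases of the class; for further cases it may hold less often.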